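`CO[C:5]1=[CH:2][C@H:10]2[C:3](=O)[O:11][C@@H:9]1[C:8](C)=[C:7]2C(F)(F)F`

Two of the reactant's carbons, C10 and C9, are bridgeheads, and each carries one hydrogen; the step as drawn is `CO[C:5]1=[CH:2][C@H:10]2[C:3](=O)[O:11][C@@H:9]1[C:8](C)=[C:7]2C(F)(F)F>>CO[c:5]1[cH:2][cH:10][c:7](C(F)(F)F)[c:8](C)[cH:9]1.O=[C:3]=[O:11]`. The step drawn here, read from left to right, is a retro-Diels-Alder loss of carbon dioxide from the bicyclic adduct of a 2-pyrone and an alkyne. Three bridges of two atoms each join C10 to C9. One is the ester bridge: C3 is bonded to C10 and carries the carbonyl oxygen, and O11 links C3 to C9. The second is the C2-C5 double bond, with a methoxy group on C5, next to C9, and a hydrogen on C2, next to C10. The third is the C7-C8 double bond, with a trifluoromethyl group on C7, next to C10, and a methyl group on C8, next to C9. The product side holds two molecules: `CO[c:5]1[cH:2][cH:10][c:7](C(F)(F)F)[c:8](C)[cH:9]1`, a benzene ring bearing methoxy, methyl and trifluoromethyl groups, and `O=[C:3]=[O:11]`, carbon dioxide. No new bond joins two atoms that stand apart in the reactant. C10-C3 breaks and C9-O11 breaks, and the ester bridge leaves as the carbon dioxide molecule, in which O11-C3 rises to a double bond. The benzene ring is made up of C5, C2, C10, C7, C8 and C9, in that order. C10-C2, C10-C7, C5-C9 and C9-C8, single bonds in the reactant, gain double-bond character in that ring, and C2-C5 and C7-C8, double bonds in the reactant, become bonds of the same ring. The class is one in which one molecule becomes two; both reaction energies are differences between the separate, relaxed molecules of the two sides, product side less reactant side; the level is B3LYP-D3(BJ)/def2-SVP in the gas phase, for geometries and harmonic frequencies too; each species counts as an ideal gas at 1 atm, 298.15 K. The correction of this step is -13.3 kcal/mol: its reaction energy is -45.9 kcal/mol in electronic energy and -59.2 kcal/mol in free energy. By itself the entropy term is -11.9 kcal/mol: each of the two products has translation and rotation of its own, where the one reactant had a single share; the rest of the correction, -1.4 kcal/mol, is zero-point energy and thermal enthalpy. Class aside, over 8,144 computed steps in which one molecule becomes two, none larger than 24 non-hydrogen atoms, the corrections centre on a median of -15.1 kcal/mol, with four in five between -17.1 kcal/mol and -13.3 kcal/mol; so a step of no known class is estimated by its electronic reaction energy less 15.1 kcal/mol, with 2.0 kcal/mol as the margin. That margin comes from the steps counted, most of which lose a small molecule, and does not hold for every class: many steps that split a molecule take off about 18 kcal/mol. Counting this class alone, 367 steps give a median correction of -13.5 kcal/mol, four in five between -14.4 kcal/mol and -12.9 kcal/mol; the step told here stands inside that range. For a further step of the class: take 13.5 kcal/mol off its electronic reaction energy to obtain the one in free energy; margin 0.9 kcal/mol, that range's farthest reach from its median; the margins told here describe the correction's spread, not the reaction energy's accuracy. For this step the count of molecules alone leads to -61.0 kcal/mol, the calculation to -59.2 kcal/mol: a gap of 1.8 kcal/mol, inside the count's margin of 2.0 kcal/mol. With the class known, -45.9 kcal/mol less 13.5 kcal/mol comes to -59.4 kcal/mol, which leaves 0.2 kcal/mol to the computed -59.2 kcal/mol, inside the class's margin of 0.9 kcal/mol; here the class's rule comes nearer.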